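`CO[B:1](OC)[CH2:6]/[CH:5]=[CH:2]/Br`

Two methoxy groups stand on B1, and B1 is bonded to the methylene carbon C6. The bromine stands on C2, the other end of the C5-C2 double bond. The step is drawn as `CO[B:1](OC)[CH2:6]/[CH:5]=[CH:2]/Br>>CO[B:1](OC)[C@@H:2](Br)[CH:5]=[CH2:6]`. On the right, B1 is bonded to C2, which keeps the bromine, and C6 is now a terminal alkene carbon.

The step drawn here, read from left to right, is a 1,3-borotropic shift of an allylboron compound.

The B1-C2 bond forms and the B1-C6 bond breaks, while C6-C5 rises to a double bond and C5-C2 drops to a single bond.

What should this cost? The forecaster pictured a bridged arrangement with B1 bound partly to C6 and C2 at once. The forecaster reasoned that the methoxy groups would feed lone-pair density into the boron p orbital and blunt its electrophilicity. It expected this to make the bridged arrangement hard to reach. The forecaster judged the effects of the bromine on C2 to cancel roughly.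

And the balance of the two sides? The forecaster argued that the product would give up alkene substitution and a strong vinylic carbon-bromine bond. It expected these losses to outweigh the stabilization of boron next to a halogen, and it expected an uphill step.

How high is the climb? What follows is electronic energy at ωB97M-V/def2-TZVP on geometries from B3LYP-D3(BJ)/def2-SVP in the gas phase wherever nothing else is named, with each barrier counted from the reactant at its lowest located minimum. The calculation finds a 42.7 kcal/mol barrier in electronic energy above the reactant at its lowest located minimum at ωB97M-V/def2-TZVP//B3LYP-D3(BJ)/def2-SVP in the gas phase. The blind forecast of 30.0 kcal/mol for the barrier in electronic energy above the reactant at its lowest located minimum at ωB97M-V/def2-TZVP//B3LYP-D3(BJ)/def2-SVP in the gas phase came out 12.7 kcal/mol too low.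

What does the kind of energy change? Zero-point energy brings a 41.7 kcal/mol barrier in electronic energy with zero-point energy above the reactant at its lowest located minimum at ωB97M-V/def2-TZVP//B3LYP-D3(BJ)/def2-SVP in the gas phase. Enthalpy brings a 41.0 kcal/mol barrier in enthalpy above the reactant at its lowest located minimum at ωB97M-V/def2-TZVP//B3LYP-D3(BJ)/def2-SVP in the gas phase. The free energy of activation is the free-energy difference between the saddle point and the reactant, the quantity that enters the rate of the step. Next comes a 44.3 kcal/mol barrier in free energy (harmonic, 1 atm) above the reactant at its lowest located minimum at ωB97M-V/def2-TZVP//B3LYP-D3(BJ)/def2-SVP in the gas phase. The low-mode treatment brings a 43.0 kcal/mol barrier in free energy (low modes after Grimme, 1 atm) above the reactant at its lowest located minimum at ωB97M-V/def2-TZVP//B3LYP-D3(BJ)/def2-SVP in the gas phase. The standard state enters through a 44.3 kcal/mol barrier in free energy (harmonic, 1 M) above the reactant at its lowest located minimum at ωB97M-V/def2-TZVP//B3LYP-D3(BJ)/def2-SVP in the gas phase and a 43.0 kcal/mol barrier in free energy (low modes after Grimme, 1 M) above the reactant at its lowest located minimum at ωB97M-V/def2-TZVP//B3LYP-D3(BJ)/def2-SVP in the gas phase.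

What does the level of theory change? With the saddle point and the minima on both sides kept as optimised at B3LYP-D3(BJ)/def2-SVP, the barrier in electronic energy above the reactant at its lowest located minimum in the gas phase comes to 43.9 kcal/mol at B3LYP-D3(BJ)/def2-SVP, 44.9 kcal/mol at B3LYP-D3(BJ)/6-31G(d), 41.2 kcal/mol at M06-2X/def2-TZVP, 39.6 kcal/mol at PBE0-D3(BJ)/def2-SVP and 42.7 kcal/mol at ωB97M-V/def2-TZVP. Set against the geometry's own level, going from B3LYP-D3(BJ)/def2-SVP to B3LYP-D3(BJ)/6-31G(d)//B3LYP-D3(BJ)/def2-SVP, in electronic energy in the gas phase, moves the barrier, counted from the reactant at its lowest located minimum, by 1.0 kcal/mol, which counts as about the same. By the same yardstick, going from B3LYP-D3(BJ)/def2-SVP to M06-2X/def2-TZVP//B3LYP-D3(BJ)/def2-SVP, in electronic energy in the gas phase, lowers the barrier, counted from the reactant at its lowest located minimum, by 2.7 kcal/mol. The third comparison is this: going from B3LYP-D3(BJ)/def2-SVP to PBE0-D3(BJ)/def2-SVP//B3LYP-D3(BJ)/def2-SVP, in electronic energy in the gas phase, lowers the barrier, counted from the reactant at its lowest located minimum, by 4.3 kcal/mol.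

Continuum solvent comes last. For the first medium, going from the gas phase to a conductor-like polarizable continuum model of acetonitrile at B3LYP-D3(BJ)/def2-SVP, in electronic energy, lowers the barrier, counted from the reactant at its lowest located minimum, by 1.2 kcal/mol, and going from the gas phase to the SMD (solvation model based on density) continuum model of acetonitrile at B3LYP-D3(BJ)/def2-SVP, in electronic energy, moves the barrier, counted from the reactant at its lowest located minimum, by 0.7 kcal/mol, which counts as about the same. For the second, going from the gas phase to a conductor-like polarizable continuum model of toluene at B3LYP-D3(BJ)/def2-SVP, in electronic energy, moves the barrier, counted from the reactant at its lowest located minimum, by 0.6 kcal/mol, which counts as about the same, and going from the gas phase to the SMD (solvation model based on density) continuum model of toluene at B3LYP-D3(BJ)/def2-SVP, in electronic energy, moves the barrier, counted from the reactant at its lowest located minimum, by 0.0 kcal/mol, which counts as about the same.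

Where does the step lead? The path ends with a reaction energy of 3.5 kcal/mol in electronic energy between the minima at the two ends of the path at ωB97M-V/def2-TZVP//B3LYP-D3(BJ)/def2-SVP in the gas phase. The calculation also has a reaction energy of 2.2 kcal/mol in electronic energy between the minima at the two ends of the path at B3LYP-D3(BJ)/def2-SVP in the gas phase. The step has a reaction energy of -0.6 kcal/mol in electronic energy between the separate, relaxed molecules of the two sides at ωB97M-V/def2-TZVP//B3LYP-D3(BJ)/def2-SVP in the gas phase. The blind forecast of 4.0 kcal/mol for the reaction energy in electronic energy between the separate, relaxed molecules of the two sides at ωB97M-V/def2-TZVP//B3LYP-D3(BJ)/def2-SVP in the gas phase came out 4.6 kcal/mol too high.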